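As drawn in `CC(=O)[C:1]#[N+:5][N-:7]C.Fc1cc(F)cc([C:3]#[N:6])c1>>CC(=O)[c:1]1[n:5][n:7](C)[c:3](-c2cc(F)cc(F)c2)[n:6]1`, an acetyl group sits on C1 and a methyl group on N7, while N5 stands between these two atoms with a formal positive charge and N7 carries a formal negative charge. In the other molecule, C3 carries a phenyl ring with two fluorine atoms, and N6 is the terminal nitrogen of the cyano group. As drawn, from left to right, this step is a 1,3-dipolar cycloaddition of a nitrile imine to a nitrile. Here partner A is `C[N-:7][N+:5]#[C:1]C(C)=O`, which bears C1, N5 and N7, and partner B is `[N:6]#[C:3]c1cc(F)cc(F)c1`, which bears C3 and N6.

Two bonds form: C1-N6 and N7-C3. They tie the two ends of partner A to the two atoms of the cyano group. The drawn product holds a five-membered ring. The drawing leaves several matters open. Does the step pass through an intermediate, or does a single stage carry it from one side to the other? Which of the two new bonds changes first? And which pairing of frontier orbitals lies closer in energy?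

The orbitals of the separate molecules can be taken up at the outset: the gap from the HOMO of partner A to the LUMO of partner B at B3LYP-D3(BJ)/def2-SVP, 4.4 eV, is smaller than the gap from the HOMO of partner B to the LUMO of partner A at B3LYP-D3(BJ)/def2-SVP, 6.2 eV. On the course of the reaction, the calculation is plain: the path has a single stage. As for the sequence, along the path C1-N6 changes before N7-C3.

What does the geometry of the saddle point look like? The optimised structure has C1-N6 at 2.11 Å and N7-C3 at 2.37 Å at the transition state. For comparison, the ring of the product has a C1-N6 distance of 1.36 Å at the product end of the path and an N7-C3 distance of 1.37 Å.

Charges are IAO charges and bond orders are Wiberg bond orders in the IAO basis, at B3LYP-D3(BJ)/def2-SVP. How far has each new bond come at the saddle point? In the calculation, C1-N6 has made 20% of its change in bond order at the transition state, and N7-C3 has made 13% of its change in bond order. The step runs with a synchronicity of 0.79 at the transition state. And what remains of the two bonds drawn triple in the reactants, C1-N5 and N6-C3? The saddle point has C1-N5 with a bond order of 1.98 at the transition state and N6-C3 with a bond order of 2.61. Where does this point lie between the two ends of the path? On this question the finding is direct: the saddle point is early.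

Only now does the energy come in. As the convention for what remains, unless something else is named, an energy here is an electronic energy at ωB97M-V/def2-TZVP on geometries from B3LYP-D3(BJ)/def2-SVP in the gas phase, and a barrier is counted from the separated molecules. How high is the barrier? The calculation arrives at a barrier in electronic energy above the separated molecules at ωB97M-V/def2-TZVP//B3LYP-D3(BJ)/def2-SVP in the gas phase that comes to 6.9 kcal/mol. What happens to the barrier when the molecules are surrounded by a medium? Going from the gas phase to the SMD (solvation model based on density) continuum model of acetonitrile at B3LYP-D3(BJ)/def2-SVP, in electronic energy, raises the barrier, counted from the separated molecules, by 4.0 kcal/mol. Where, finally, does the step end? It ends with a -85.2 kcal/mol reaction energy in electronic energy between the separate, relaxed molecules of the two sides at ωB97M-V/def2-TZVP//B3LYP-D3(BJ)/def2-SVP in the gas phase.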